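`Br/[CH:5]=[CH:4]/[CH:9]=[CH2:6].N#C/[CH:2]=[CH:7]/Cl`

Six carbon atoms make up the ring in which the bonds change at the saddle point: C5, C4, C9 and C6 of the diene `C=C/C=C/Br`, and C2 and C7 of its partner `N#C/C=C/Cl`. The labelled structures are `Br/[CH:5]=[CH:4]/[CH:9]=[CH2:6]` and `N#C/[CH:2]=[CH:7]/Cl`. C5 carries the bromine, C2 the cyano group and C7 the chlorine, while C6 is a plain methylene end.

Which bonds must change to reach `N#C[C@@H:2]1[C@H:5](Br)[CH:4]=[CH:9][CH2:6][C@H:7]1Cl`? C6-C7 forms and C5-C2 forms, and these two new bonds close a cyclohexene. Inside the diene, C6-C9 drops to a single bond, C4-C5 drops to a single bond, and C9-C4 rises to a double bond. In the partner, C7-C2 drops to a single bond. The approach located in the calculation is the endo one.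

How is the energy of this passage to be counted? The saddle point and the minima on both sides were optimised at B3LYP-D3(BJ)/def2-SVP, and what follows is electronic energy at B3LYP-D3(BJ)/def2-SVP in the gas phase wherever nothing else is named, with each barrier counted from the separated molecules.

How high is the climb at the level that found the structures? The optimised structures give a 13.9 kcal/mol barrier in electronic energy above the separated molecules at B3LYP-D3(BJ)/def2-SVP in the gas phase. And what lies on the product side? The cyclohexene comes out with a -46.3 kcal/mol reaction energy in electronic energy between the separate, relaxed molecules of the two sides at B3LYP-D3(BJ)/def2-SVP in the gas phase.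

What does the number become when the same structures are given to another level as single points? Here the calculation finds a 25.1 kcal/mol barrier in electronic energy above the separated molecules at B3LYP/6-31G(d)//B3LYP-D3(BJ)/def2-SVP in the gas phase. By how much does that differ from the starting value? Going from B3LYP-D3(BJ)/def2-SVP to B3LYP/6-31G(d)//B3LYP-D3(BJ)/def2-SVP, in electronic energy in the gas phase, raises the barrier, counted from the separated molecules, by 11.2 kcal/mol. For the whole reaction the single points yield a -36.2 kcal/mol reaction energy in electronic energy between the separate, relaxed molecules of the two sides at B3LYP/6-31G(d)//B3LYP-D3(BJ)/def2-SVP in the gas phase.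

What about the one level that remains? On the same structures the result is a 16.7 kcal/mol barrier in electronic energy above the separated molecules at M06-2X/6-31G(d)//B3LYP-D3(BJ)/def2-SVP in the gas phase. The reaction as a whole is assigned a -51.3 kcal/mol reaction energy in electronic energy between the separate, relaxed molecules of the two sides at M06-2X/6-31G(d)//B3LYP-D3(BJ)/def2-SVP in the gas phase. How does this barrier stand against that of the geometry's own level? Going from B3LYP-D3(BJ)/def2-SVP to M06-2X/6-31G(d)//B3LYP-D3(BJ)/def2-SVP, in electronic energy in the gas phase, raises the barrier, counted from the separated molecules, by 2.8 kcal/mol.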